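`FC(F)(F)[C:5]([CH:4]=[C:6]=[O:10])=[O:9].C1C[C:7](=[O:3])C1>>FC(F)(F)[C:5]1=[CH:4][C:6](=[O:10])[O:3][C:7]2(CCC2)[O:9]1`

`Fc1c(F)c(F)c([C:5]([CH:4]=[C:6]=[O:10])=[O:9])c(F)c1F.C1C[C:7](=[O:3])C1>>Fc1c(F)c(F)c([C:5]2=[CH:4][C:6](=[O:10])[O:3][C:7]3(CCC3)[O:9]2)c(F)c1F`

One class holds both reactions shown: taken from left to right as drawn, either one is a [4+2] cycloaddition of an alpha-oxoketene with a carbonyl compound to a 1,3-dioxin-4-one.

Both reactions have the same partner on the left-hand side: cyclobutanone, `[O:3]=[C:7]1CCC1`, with its carbonyl carbon C7 and carbonyl oxygen O3. The other molecule on the left is, in either member, a ketene that carries a ketone carbonyl: O10 and C6 make up the ketene end, C4 links C6 to C5, and C5 bears O9. In the trifluoromethyl member that molecule is `[O:10]=[C:6]=[CH:4][C:5](=[O:9])C(F)(F)F`, and in the pentafluorophenyl member it is `[O:10]=[C:6]=[CH:4][C:5](=[O:9])c1c(F)c(F)c(F)c(F)c1F`. The right-hand side holds one molecule: `[O:10]=[C:6]1[CH:4]=[C:5](C(F)(F)F)[O:9][C:7]2(CCC2)[O:3]1` for the trifluoromethyl member, `[O:10]=[C:6]1[CH:4]=[C:5](c2c(F)c(F)c(F)c(F)c2F)[O:9][C:7]2(CCC2)[O:3]1` for the pentafluorophenyl member. Its new six-membered ring runs through C5, C4, C6, O3, C7 and O9, and C7 is shared with the four-membered ring of the cyclobutanone.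

The right-hand side has two bonds that the left-hand side lacks: O9-C7 forms and C6-O3 forms. Three double bonds are gone: O9-C5 drops to a single bond, C4-C6 drops to a single bond, and C7-O3 drops to a single bond. C5-C4 rises to a double bond.

The group on C5 is the one change: the trifluoromethyl group in the trifluoromethyl member, the pentafluorophenyl group in the pentafluorophenyl member. It sits on C5 on both sides, so it stands directly on an atom whose bonds change. Neither new bond ends on C5: O9, one end of O9-C7, is its direct neighbour, and C6, one end of C6-O3, lies two bonds off through C4.

Either member's reaction energy is a difference between the separate, relaxed molecules of the two sides: right-hand side less left-hand side; the reaction energies compared are electronic ones, for the gas phase; structures are not part of the comparison: reactants and products are those optimised at B3LYP-D3(BJ)/def2-SVP for both levels; a difference of 1.0 kcal/mol or less is too close to call; above that, the lower reaction energy is the more negative or less positive one.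

At B3LYP-D3(BJ)/def2-SVP, -29.9 kcal/mol is computed as the reaction energy of the trifluoromethyl member, -31.1 kcal/mol as that of the pentafluorophenyl member, so that the pentafluorophenyl member lies 1.2 kcal/mol lower.

The trifluoromethyl member's reaction energy at ωB97M-V/def2-TZVP amounts to -29.1 kcal/mol, the pentafluorophenyl member's to -29.8 kcal/mol: a difference of 0.7 kcal/mol, too close to call.

Run the pentafluorophenyl member's reaction forwards and the trifluoromethyl member's backwards, on paper: the energy of that exchange is the pentafluorophenyl member's reaction energy less the trifluoromethyl member's.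

The trifluoromethyl member's reaction energy shifts by +0.8 kcal/mol between B3LYP-D3(BJ)/def2-SVP and ωB97M-V/def2-TZVP; the pentafluorophenyl member's shifts by +1.3 kcal/mol; the difference was -1.2 kcal/mol and becomes -0.7 kcal/mol: a change of 0.5 kcal/mol.

Within the class (824 counted pairs from 468 reactions), 0.6 kcal/mol is the median size of a difference's change, 1.3 kcal/mol that of a reaction energy's shift; in eight pairs out of ten the change is 1.4 kcal/mol or less; a lower member is named at B3LYP-D3(BJ)/def2-SVP in 551 pairs; at ωB97M-V/def2-TZVP that member stays lower in 472, gives way in 1, and the call is too close in 78; this pair was itself counted.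

On a further pair from this class, no correction is applied: the difference at B3LYP-D3(BJ)/def2-SVP is taken over at ωB97M-V/def2-TZVP, and eight times out of ten that misses by 1.4 kcal/mol or less; of the 551 ranked pairs the ranking survives in 472; the 0.6 kcal/mol of a difference compares with 1.3 kcal/mol for a reaction energy on its own: at least double; the counts compare one setting with the other and give no verdict on either level.

In this pair the difference changes by 0.5 kcal/mol, within the rule's 1.4 kcal/mol; at B3LYP-D3(BJ)/def2-SVP the lower reaction energy belongs to the pentafluorophenyl member; at ωB97M-V/def2-TZVP the call is too close.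

How often such an estimate holds was counted on some computed cases of the class; for further cases it may hold less often.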